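Two molecules go in and two come out: `CC(N)(O)[CH2:6][CH3:9].[CH:5]#[CH:4]>>CC(N)(O)[CH:6]=[CH2:9].[CH2:5]=[CH2:4]`. The forecaster thought at once of a concerted group transfer, with two hydrogen atoms passing from adjacent saturated carbons onto the alkyne. Partner A is `[CH3:9][CH2:6]C(C)(N)O`, which bears H9, C6, H6 and C9, and partner B is `[CH:5]#[CH:4]`, which bears C4 and C5.

I read the drawing. C6 and C9 are neighbours in partner A. C6 carries H6, C9 carries H9, and C6 is joined to the carbon with the amino group, the hydroxyl group and the methyl group. Partner B has only C4 and C5 as heavy atoms, each with one hydrogen. H6 goes to C4 and H9 goes to C5. So C4-H6 and C5-H9 form, while C6-H6 and H9-C9 break. C6-C9 rises to a double bond, and C4-C5 goes from triple to double. The carbon-nitrogen and carbon-oxygen bonds stay untouched. The reacting atoms form a ring of six atoms at the transition state: H6, C6, C9, H9, C5 and C4.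

The forecaster reasoned that two strong carbon-hydrogen bonds would have to be substantially broken in one transition state. It argued that the ethyl fragment would gain no special stabilization on the way. The forecaster thought the amino and hydroxyl groups would do little to help, because their lone pairs would stay out of conjugation with the reacting centers. It judged the alkyne an unactivated acceptor. The forecaster concluded that the barrier would be demanding. It expected the forming C4-H6 distance to exceed the breaking H9-C9 distance. The forecaster judged that the transition state would be central.

Now the calculation, and I begin with lengths. I follow H6 out of C6. The optimised structures have C6-H6 measuring 1.11 Å at the reactant end of the path, then C6-H6 measuring 1.32 Å at the transition state. H6 lands on C4. The new bond ends with C4-H6 measuring 1.10 Å at the product end of the path, and the saddle point has C4-H6 measuring 1.41 Å at the transition state. The forecast of 1.50 Å for C4-H6 was 0.09 Å too long, which counts as a hit.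

Next is H9, which leaves C9. I read H9-C9 measuring 1.10 Å at the reactant end of the path, then H9-C9 measuring 1.31 Å at the transition state. The forecast of 1.38 Å for H9-C9 was 0.07 Å too long, which counts as a hit.

H9 lands on C5, so I compare the two new bonds. C4-H6 at the transition state, 1.41 Å, and C5-H9, 1.42 Å, are about the same. I do the same for the two old ones. C6-H6 at the transition state, 1.32 Å, and H9-C9, 1.31 Å, are about the same. Across the ring, C5-H9 at the transition state, 1.42 Å, is longer than C6-H6, 1.32 Å.

Now the energy. Barriers are counted from the complex of the two partners; unless something else is named they are given in electronic energy, in the gas phase, at M06-2X/def2-TZVP//B3LYP-D3(BJ)/def2-SVP. Each partner pays to reach its saddle-point shape, and I take that cost at once. The electronic distortion energy of partner A at B3LYP-D3(BJ)/def2-SVP in the gas phase, 38.5 kcal/mol, is larger than that of partner B, 20.3 kcal/mol. The contact between them brings an electronic interaction energy of -23.2 kcal/mol between the two distorted partners at the transition state at B3LYP-D3(BJ)/def2-SVP in the gas phase. For the whole step I note a -11.4 kcal/mol reaction energy in electronic energy between the minima at the two ends of the path at M06-2X/def2-TZVP//B3LYP-D3(BJ)/def2-SVP in the gas phase. I commit to the climb now. On the geometries optimised at B3LYP-D3(BJ)/def2-SVP, the saddle point's and those of the minima on both sides, the barrier in electronic energy above the complex of the two partners in the gas phase comes to 40.6 kcal/mol at B3LYP-D3(BJ)/def2-SVP, 48.5 kcal/mol at ωB97M-V/def2-TZVP and 48.3 kcal/mol at M06-2X/def2-TZVP. The blind forecast of 60.0 kcal/mol for the barrier in electronic energy above the complex of the two partners at M06-2X/def2-TZVP//B3LYP-D3(BJ)/def2-SVP in the gas phase was 11.7 kcal/mol too high.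

One glance at the frontier orbitals. The gap from the HOMO of partner B to the LUMO of partner A at B3LYP-D3(BJ)/def2-SVP, 9.0 eV, is larger than the gap from the HOMO of partner A to the LUMO of partner B at B3LYP-D3(BJ)/def2-SVP, 7.5 eV.

Last question: how far has each bond come at the saddle point? By bond order is meant the Wiberg bond order in the IAO basis, by charge the IAO charge, at B3LYP-D3(BJ)/def2-SVP. I start with the charges, atom by atom. On the alkyne I see C4 with a charge of -0.19 e at the reactant end of the path, then C4 with a charge of -0.26 e at the transition state. Its neighbour shows C5 with a charge of -0.19 e at the reactant end of the path, then C5 with a charge of -0.24 e at the transition state.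

I take the breaking bonds. The bond order of C6-H6 at the transition state, 0.51, and that of H9-C9, 0.54, are about the same. The forming bonds are next. The bond order of C4-H6 at the transition state, 0.42, and that of C5-H9, 0.40, are about the same. The two carbon pairs carry a bond order of 1.28 for C6-C9 at the transition state and a bond order of 2.38 for C4-C5. I check the breaking bonds on their own scale. C6-H6 has made 46% of its change in bond order. H9-C9 has made 44% of its change in bond order. Along the path C6-H6 and H9-C9 change together, and along the path C4-H6 and C5-H9 change together. On average the four forming and breaking bonds stand at 44% of their change in bond order at the transition state. I also read a synchronicity of 0.98 at the transition state. The path has a single stage. The blind forecast that the transition state would be central holds: this is a central transition state.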